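`O=[C:4]([CH:3]=[N+:5]=[N-:9])[CH2:8]C1CCCC1`

C8-C3 has to form, and C8-C4 and C3-N5 have to break: those are the three bonds to keep in view. Take the reactant, `O=[C:4]([CH:3]=[N+:5]=[N-:9])[CH2:8]C1CCCC1`, and read it atom by atom. C4 carries the oxygen and is bonded to both C3 and C8. C3 carries one hydrogen and N5, and N9 is bonded to N5. C8 is a methylene group, and it links C4 to the cyclopentane ring. What has to happen to these atoms? N5 and N9 leave as `N#N`. The methylene carbon C8 ends up bonded to C3. C4-C3 rises to a double bond, and what remains is `O=[C:4]=[CH:3][CH2:8]C1CCCC1`.

How high is the saddle point of this step? And how far does that number differ from one level to another? Here is what you have to work with: the saddle point and the minima on both sides were optimised at B3LYP-D3(BJ)/def2-SVP, and every other level in this case is a single point on those geometries. For this step, energies are given in electronic energy at B3LYP-D3(BJ)/def2-SVP in the gas phase, unless something else is named, and a barrier is counted from the reactant at its lowest located minimum.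

Take the shifts one at a time, starting from the level of the geometries. In electronic energy in the gas phase, the change from B3LYP-D3(BJ)/def2-SVP to M06-2X/6-31G(d)//B3LYP-D3(BJ)/def2-SVP lowers the barrier, counted from the reactant at its lowest located minimum, by 3.2 kcal/mol. Now keep the same name and change the basis set: in electronic energy in the gas phase, the change from B3LYP-D3(BJ)/def2-SVP to M06-2X/def2-TZVP//B3LYP-D3(BJ)/def2-SVP lowers the barrier, counted from the reactant at its lowest located minimum, by 6.2 kcal/mol. Next comes another pair of levels, and here is the one with the triple-zeta basis set: in electronic energy in the gas phase, the change from B3LYP-D3(BJ)/def2-SVP to ωB97M-V/def2-TZVP//B3LYP-D3(BJ)/def2-SVP lowers the barrier, counted from the reactant at its lowest located minimum, by 10.2 kcal/mol. And its partner in this pair? In electronic energy in the gas phase, the change from B3LYP-D3(BJ)/def2-SVP to ωB97X-D/def2-SVP//B3LYP-D3(BJ)/def2-SVP moves the barrier, counted from the reactant at its lowest located minimum, by 0.8 kcal/mol, which counts as about the same.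

And what are the barriers themselves, level by level? With the saddle point and the minima on both sides kept as optimised at B3LYP-D3(BJ)/def2-SVP, the barrier in electronic energy above the reactant at its lowest located minimum in the gas phase comes to 43.6 kcal/mol at B3LYP-D3(BJ)/def2-SVP, 40.3 kcal/mol at M06-2X/6-31G(d), 37.4 kcal/mol at M06-2X/def2-TZVP, 42.5 kcal/mol at PBE0-D3(BJ)/def2-TZVP, 33.4 kcal/mol at ωB97M-V/def2-TZVP and 44.4 kcal/mol at ωB97X-D/def2-SVP.

What about the two sides of the step, `[N-]=[N+]=CC(=O)CC1CCCC1` against the separate molecules `N#N` and `O=C=CCC1CCCC1`? Begin again with the level of the geometries, where the calculation finds a reaction energy of -21.2 kcal/mol in electronic energy between the separate, relaxed molecules of the two sides at B3LYP-D3(BJ)/def2-SVP in the gas phase. The next two entries are a reaction energy of -27.2 kcal/mol in electronic energy between the separate, relaxed molecules of the two sides at M06-2X/6-31G(d)//B3LYP-D3(BJ)/def2-SVP in the gas phase and a reaction energy of -31.0 kcal/mol in electronic energy between the separate, relaxed molecules of the two sides at M06-2X/def2-TZVP//B3LYP-D3(BJ)/def2-SVP in the gas phase. After those you have a reaction energy of -23.0 kcal/mol in electronic energy between the separate, relaxed molecules of the two sides at PBE0-D3(BJ)/def2-TZVP//B3LYP-D3(BJ)/def2-SVP in the gas phase. The remaining two entries are a reaction energy of -32.3 kcal/mol in electronic energy between the separate, relaxed molecules of the two sides at ωB97M-V/def2-TZVP//B3LYP-D3(BJ)/def2-SVP in the gas phase and a reaction energy of -23.8 kcal/mol in electronic energy between the separate, relaxed molecules of the two sides at ωB97X-D/def2-SVP//B3LYP-D3(BJ)/def2-SVP in the gas phase.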